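A: How high is the barrier of this step: `Nc1ncnc2n(cc(c21)CC)[C@@H]1O[C@@H]([C@H:7](F)[C@H:3]1[O:1][C:5](=[O:2])C)CO>>c1(N)c2c(n([C@H]3[CH:3]=[C:7](F)[C@H](O3)CO)cc2CC)ncn1.[O:1]=[C:5](C)[OH:2]`?

B: Before any energy, name it.

A: In kind, the step is a loss of acetic acid from an acetate.

B: Then read the drawing. Which bonds have to change?

A: One bond forms and two break. O2-H7 forms, C3-O1 breaks and C7-H7 breaks.

B: What sits on those atoms?

A: The reactant holds a five-membered ring of four carbons and one oxygen. C3 and C7 are neighbours in that ring. C3 carries the acetate through O1, and O2 is the carbonyl oxygen on C5 of that acetate. C7 carries fluorine and H7. The other neighbour of C7 bears a hydroxymethyl group, and the other neighbour of C3 bears a fused bicyclic group through nitrogen.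

B: And on the right of the arrow?

A: In the product ring, C7 keeps its fluorine and C7-C3 becomes a double bond. In the acetic acid, the former H7 sits on O2, C5-O2 drops to a single bond and O1-C5 rises to a double bond.

B: So the two oxygens of the acetate swap roles: O1 is the one bonded to C3 in the reactant, and O2 is the one bonded to the former H7 in the product. How long are C3-O1, C7-H7 and O2-H7 at the transition state? And what lengths do we hold them against?

A: Take the reference lengths. The optimised structures have C3-O1 of length 1.43 Å at the start of the path, C7-H7 measuring 1.09 Å at the start of the path and O2-H7 measuring 0.97 Å in the path's last minimum.

B: And the transition state?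

A: The calculation finds 1.29 Å for O2-H7 and 1.99 Å for C3-O1 and 1.32 Å for C7-H7 in the transition state.

B: Lengths are one measure. What are the bond orders of those three bonds?

A: For these numbers, GFN2-xTB yielded the Wiberg bond orders. The computed structure carries an O2-H7 bond order of 0.38 at the saddle, a C3-O1 bond order of 0.34 and a C7-H7 bond order of 0.44.

B: And the three bonds that move between single and double?

A: Those stand at a C5-O2 bond order of 1.42, an O1-C5 bond order of 1.47 and a C7-C3 bond order of 1.33.

B: Now the opening question. How high is it?

A: For the energies, the measure is gas-phase electronic energy, from the path's first minimum. The geometries and energies are those of OrbMol v2, a neural network potential. The potential imitates ωB97M-V/def2-TZVPD. A small network taught on like steps at the potential's target DFT level adjusted the electronic energies and left the geometries unchanged. The computation returns an activation barrier of 56.0 kcal/mol. One initial conformer lies behind the barrier.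

B: And where does the step finish?

A: The products come out with a reaction energy of 7.0 kcal/mol from start to end of the path, the products staying together as one complex. The electronic energies contain no zero-point energy, while a hydrogen moves in this step.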